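`N#C[C:2]1=[C:3](c2cccc(Cl)c2)[C@H:9]2O[C@@H:4]1[CH:7]=[CH:6]2`

What can be read off the drawing alone? C9 and C4 are the bridgeheads, joined to each other through the ring oxygen, and each carries one hydrogen. C3, next to C9, bears the chlorophenyl group. C2, next to C4, bears the cyano group. C6 and C7 carry hydrogen alone and form the unsubstituted double bond. The step as drawn is `N#C[C:2]1=[C:3](c2cccc(Cl)c2)[C@H:9]2O[C@@H:4]1[CH:7]=[CH:6]2>>N#C[c:2]1[c:3](-c2cccc(Cl)c2)[cH:9]o[cH:4]1.[CH:6]#[CH:7]`. The step drawn here, read from left to right, is a retro-Diels-Alder loss of an alkyne from a 7-oxanorbornadiene to a furan. The bonds that break are C9-C6 and C4-C7, so C6 and C7 leave as the alkyne and the remaining ring, with both of its substituents, stays behind as the furan.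

The forecaster reasoned that the oxygen bridge pinched the bridgehead angles and that releasing this tension should ease the cleavage. It reasoned that the forming furan ring would help the transition state as both bonds stretched. From the structures one would therefore expect a barrier at the low end of cycloreversions. The forecaster expected a moderately downhill reaction since the departing alkyne would carry no stabilising substituent.

How high is the saddle point, then, and counted from where? Barriers are counted from the reactant at its lowest located minimum; unless something else is named they are given in electronic energy, in the gas phase, at ωB97M-V/def2-TZVP//B3LYP-D3(BJ)/def2-SVP. The calculation finds a barrier in electronic energy above the reactant at its lowest located minimum at ωB97M-V/def2-TZVP//B3LYP-D3(BJ)/def2-SVP in the gas phase that comes to 43.3 kcal/mol. The blind forecast of 29.0 kcal/mol for the barrier in electronic energy above the reactant at its lowest located minimum at ωB97M-V/def2-TZVP//B3LYP-D3(BJ)/def2-SVP in the gas phase lies 14.3 kcal/mol under the calculated value.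

Is that bare number the one to quote? Vibrations have to be counted before anyone can say. With zero-point energy the calculation reaches a barrier in electronic energy with zero-point energy above the reactant at its lowest located minimum at ωB97M-V/def2-TZVP//B3LYP-D3(BJ)/def2-SVP in the gas phase that comes to 39.8 kcal/mol. The enthalpy of activation is the enthalpy difference between saddle point and reactant: electronic energy plus zero-point and thermal energy plus the pressure-volume term. The saddle point here shows a barrier in enthalpy above the reactant at its lowest located minimum at ωB97M-V/def2-TZVP//B3LYP-D3(BJ)/def2-SVP in the gas phase that comes to 40.5 kcal/mol. Free energy needs two further choices, the treatment of the low modes and the standard state. The harmonic treatment yields a barrier in free energy (harmonic, 1 atm) above the reactant at its lowest located minimum at ωB97M-V/def2-TZVP//B3LYP-D3(BJ)/def2-SVP in the gas phase that comes to 39.2 kcal/mol. The other treatment of the low modes yields a barrier in free energy (low modes after Grimme, 1 atm) above the reactant at its lowest located minimum at ωB97M-V/def2-TZVP//B3LYP-D3(BJ)/def2-SVP in the gas phase that comes to 39.3 kcal/mol. Does the standard state shift these? The two counterparts are a barrier in free energy (harmonic, 1 M) above the reactant at its lowest located minimum at ωB97M-V/def2-TZVP//B3LYP-D3(BJ)/def2-SVP in the gas phase that comes to 39.2 kcal/mol and a barrier in free energy (low modes after Grimme, 1 M) above the reactant at its lowest located minimum at ωB97M-V/def2-TZVP//B3LYP-D3(BJ)/def2-SVP in the gas phase that comes to 39.3 kcal/mol.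

One question remains on the barrier: where does the count begin? The reactant is a single molecule, and the path has a minimum of its own at that end. From that minimum the calculation arrives at a barrier in electronic energy above the minimum at the reactant end of the path at ωB97M-V/def2-TZVP//B3LYP-D3(BJ)/def2-SVP in the gas phase that comes to 43.3 kcal/mol.

Where does the step lead? The path ends with a reaction energy in electronic energy between the minima at the two ends of the path at ωB97M-V/def2-TZVP//B3LYP-D3(BJ)/def2-SVP in the gas phase that comes to 15.0 kcal/mol. A second level has a reaction energy in electronic energy between the minima at the two ends of the path at B3LYP-D3(BJ)/def2-SVP in the gas phase that comes to 14.0 kcal/mol. The full separation brings a reaction energy in electronic energy between the separate, relaxed molecules of the two sides at ωB97M-V/def2-TZVP//B3LYP-D3(BJ)/def2-SVP in the gas phase that comes to 19.3 kcal/mol. The blind forecast of -12.0 kcal/mol for the reaction energy in electronic energy between the separate, relaxed molecules of the two sides at ωB97M-V/def2-TZVP//B3LYP-D3(BJ)/def2-SVP in the gas phase lies 31.3 kcal/mol under the calculated value.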